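`C[N:8]([CH:3]=O)[CH2:6]C`

Three groups sit on N8 of the tertiary formamide in `C[N:8]([CH:3]=O)[CH2:6]C>>C/[N:8]=[CH:6]\C.O=[CH2:3]`: a methyl group, a formyl group attached through C3, and an ethyl group attached through its methylene carbon C6. A carbon-hydrogen bond forms, a carbon-hydrogen bond breaks, a carbon-nitrogen bond breaks and a carbon-nitrogen single bond becomes a double bond: this step and the other members of its class, steps that start from one molecule, taken from two public data sets and computed anew, share this pattern of bonds. In the steps of one class the same bonds change and the same ones share an atom; the members have at most 10 non-hydrogen atoms.

The formyl carbon C3 bears the carbonyl oxygen and one hydrogen, and its remaining bond goes to N8. The methylene carbon C6 bears the terminal methyl group of the ethyl chain and two hydrogens, and H6 is the one of these two that reacts. The reactant is neutral and open-chain, and its only drawn multiple bond is the carbonyl group at C3. One molecule gives two in this step. The N8-C3 bond breaks, and with it the link between the formyl group and the nitrogen is lost. The C6-H6 bond breaks on the ethyl side, the new C3-H6 bond forms on the formyl side, and C6-N8 rises to a double bond. At the saddle point the reacting atoms C3, H6, C6 and N8 form a ring of four atoms. The products are formaldehyde, `[CH2:3]=O`, in which C3 now bears the former H6, and the imine `C/[CH:6]=[N:8]\C`, in which C6 bears a methyl group and one hydrogen, and N8 bears a methyl group.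

Measured from the minimum at the reactant end of the path, the two barriers share one level, B3LYP-D3(BJ)/def2-SVP, which also gave geometries and harmonic frequencies; the gas counts as ideal, 1 atm, 298.15 K; in this class one molecule passes through the saddle point. A free energy of activation holds more than the electronic barrier: the changes in zero-point energy and thermal enthalpy, and the entropy change times minus the temperature. -3.3 kcal/mol: that is the correction of this step, whose barrier is 89.1 kcal/mol in electronic energy and 85.8 kcal/mol in free energy. -3.5 kcal/mol is the median correction over 83 of the class's steps, and -5.1 kcal/mol to -2.4 kcal/mol holds four in five of them; the step told here lies inside that range. To estimate a further step of this class, take 3.5 kcal/mol off its electronic barrier and expect to be within 1.6 kcal/mol, as for at least four in five counted steps. On this step the rule predicts 85.6 kcal/mol, the calculation finds 85.8 kcal/mol, 0.2 kcal/mol away, inside the margin.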